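The forecaster could see the drawn structures, the bonds that change and what was asked; it could not see a single number from the calculation. That is where a synthetic chemist starts as well, with the drawing on the page. The step as drawn is `CC(=O)[C:7]1=[CH:9][C@@H:6]2[C:1](=O)[O:5][C@@:11]1(c1ccccc1)[CH:3]=[CH:10]2>>O=[C:1]=[O:5].CC(=O)[c:7]1[c:11](-c2ccccc2)[cH:3][cH:10][cH:6][cH:9]1`. As drawn, from left to right, this step is a retro-Diels-Alder loss of carbon dioxide from the bicyclic adduct of a 2-pyrone and an alkyne.

Read the reactant atom by atom. A six-membered carbon ring runs C6, C9, C7, C11, C3, C10 and back to C6. Two double bonds are drawn in it, C9-C7 and C10-C3. C7 carries the acetyl group and C11 carries the phenyl group, while C6 carries a hydrogen. A bridge of two atoms spans C6 and C11: C1, the carbonyl carbon, is bonded to C6, and O5 is bonded to C11 and to C1. Two bonds break, C6-C1 and C11-O5. The bridge leaves as carbon dioxide, and the six-membered ring is left as a benzene ring with the acetyl group and the phenyl group on neighbouring carbons.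

What should that cost, and what should the transition state look like? The forecaster reasoned that the loss of carbon dioxide and the new benzene ring would supply a large driving force. It expected that driving force to keep the barrier moderate, with part of the new ring's stabilization already felt at the transition state. It thought the conjugating acetyl and phenyl groups would help as well. The forecaster judged that so strong a driving force should give an early transition state. It pictured both bonds stretched and not yet severed. The forecaster reasoned that the polar carbon-oxygen bond should break more readily than the carbon-carbon bond. It thought the phenyl group on C11 would stabilize that site of cleavage. It expected C11-O5 to be stretched further than C6-C1.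

Now the calculation, and the climb comes first. Unless something else is named, an energy here is an electronic energy at ωB97M-V/def2-TZVP on geometries from B3LYP-D3(BJ)/def2-SVP in the gas phase, and a barrier is counted from the minimum at the reactant end of the path. Over the step the calculation has a reaction energy in electronic energy between the minima at the two ends of the path at ωB97M-V/def2-TZVP//B3LYP-D3(BJ)/def2-SVP in the gas phase that comes to -47.4 kcal/mol. To get there the molecule has to pass a barrier in electronic energy above the minimum at the reactant end of the path at ωB97M-V/def2-TZVP//B3LYP-D3(BJ)/def2-SVP in the gas phase that comes to 15.3 kcal/mol. The blind forecast of 27.0 kcal/mol for the barrier in electronic energy above the minimum at the reactant end of the path at ωB97M-V/def2-TZVP//B3LYP-D3(BJ)/def2-SVP in the gas phase came out 11.7 kcal/mol too high.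

Next come the two bonds of the bridge, starting with the carbon-carbon bond to the carbonyl carbon. The optimised structures have C6-C1 measuring 1.55 Å at the reactant end of the path and C6-C1 measuring 1.69 Å at the transition state. The forecast of 2.05 Å for C6-C1 came out 0.36 Å too long. On the oxygen side of the bridge come C11-O5 measuring 1.48 Å at the reactant end of the path and C11-O5 measuring 1.93 Å at the transition state. The forecast of 2.15 Å for C11-O5 came out 0.22 Å too long.

How far have the bonds moved at that saddle point? The charges are IAO charges and the bond orders are of Wiberg's kind, in the IAO basis, at B3LYP-D3(BJ)/def2-SVP. The two drawn double bonds of the ring show C10-C3 with a bond order of 1.75 at the transition state and C9-C7 with a bond order of 1.67. On the C6 side the ring has C6-C10 with a bond order of 1.07 and C6-C9 with a bond order of 1.09. On the C11 side it has C3-C11 with a bond order of 1.13 and C11-C7 with a bond order of 1.07. The departing carbon dioxide unit shows O5-C1 with a bond order of 1.37. For the oxygen end of the breaking carbon-oxygen bond the calculation has -0.34 e on O5 at the reactant end of the path and -0.41 e on O5 at the transition state. At the carbon end stand 0.20 e on C11 at the reactant end of the path and 0.20 e on C11 at the transition state.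

The two bonds that break show C6-C1 with a bond order of 0.70 and C11-O5 with a bond order of 0.45. C6-C1 has made 22% of its change in bond order, and C11-O5 has made 48% of its change in bond order. C11-O5 is further along than C6-C1 at the transition state. Along the path the bonds change in one stage. On average the two breaking bonds stand at 35% of their change in bond order at the transition state. The blind forecast that the transition state would be early holds: this is an early transition state.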